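`[Rh+2:4]<-1<-2<-3<-4(<-[n:6]5c6c(cccc6)c(=O)[nH]c5-c5nc6c(cccc6O)c[cH:1]5)(<-[c]5(C)[c-]4([c]3([c]2(C)[c]15C)C)C)[O:3]C(=[O:5])C`

Ring nitrogen N6 stays bonded to Rh4 on both sides of this step, and the hydroxyquinoline stays joined to the quinazolinone through its single bond. Here is the step: `[Rh+2:4]<-1<-2<-3<-4(<-[n:6]5c6c(cccc6)c(=O)[nH]c5-c5nc6c(cccc6O)c[cH:1]5)(<-[c]5(C)[c-]4([c]3([c]2(C)[c]15C)C)C)[O:3]C(=[O:5])C>>[Rh+2:4]<-1<-2<-3<-45(<-[c]6([c]4([c-]3([c]1(C)[c]26C)C)C)C)(<-[O:3]=C(C)[OH:5])<-[n:6]1c(-c2[c:1]5cc3c(c(O)ccc3)n2)[nH]c(=O)c2c1cccc2`

In the starting complex Rh4 bears pentamethylcyclopentadienyl and acetate. What happens at this metal? What happens here is a carbon-hydrogen cleavage at rhodium in which a bound carboxylate takes the hydrogen. Which bonds change? By the drawing, Rh4-C1 and H1-O5 form, and C1-H1 breaks. In the end form, you find Rh4, N6 and C1 in a five-membered ring, with acetic acid held on Rh4 through O3. Behind both energies and geometries stands OrbMol v2 (a neural network potential). The start is the form with one arm of the carboxylate free, and the cost of reaching it from the chelate is left out.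

The forecaster, given the structures, the kind of step and a remark on the starting form, and no number, took the start for a cationic half-sandwich rhodium centre whose free carbonyl O5 served as the internal base. With the acetate singly bound and the charge positive, the forecaster judged the metal electrophilic and C1-H1 acidified by the electron-poor quinoline ring, and it settled on a concerted, six-membered transition state. It counted costs against that picture: the bulky ring on the metal clashing with the fused benzo ring beside N6, and the link between the rings having to flatten as C1 came toward the metal to form a strained five-membered ring. It also reckoned that the start might give up a stabilising hydrogen bond or near-chelating contact of acetate, and it took gas-phase cationic energies to give a moderate barrier. For the product it weighed a strong rhodium-aryl bond against swapping a basic anionic oxygen ligand for a neutral acid held through its carbonyl oxygen, and it called the step slightly uphill. It pictured the saddle as central to late, with the hydrogen about midway in transfer and Rh4-C1 already a little longer than its final length.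

Now turn to the calculation. The system is a singly charged cation, treated without a counterion. OrbMol v2 imitates ωB97M-V/def2-TZVPD; a small network taught at that level on similar steps corrected its electronic energies. Electronic energies include no zero-point energy, while a hydrogen moves in this step. Barriers start from the first minimum, in gas-phase electronic energy. The step passes over a 5.3 kcal/mol barrier. One initial conformer stands behind the barrier. The forecast of 18.0 kcal/mol for the barrier ended up 12.7 kcal/mol too high. Is the step uphill or downhill? The end lies 11.2 kcal/mol below the start, and the product form then faces 16.5 kcal/mol for the reverse step. For end minus start the forecast came to 4.0 kcal/mol, 15.2 kcal/mol too high.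

Now follow C1 toward the metal. Rh4-C1 is 2.69 Å in the reactant form, 2.25 Å at the saddle and 2.05 Å in the product form. For Rh4-C1 at the saddle the guess came to 2.24 Å, 0.01 Å too short. What happens to the bond that breaks? In the reactant form C1-H1 is 1.10 Å, at the saddle point 1.31 Å. The forecast of 1.36 Å for C1-H1 at the saddle point turned out 0.05 Å too long. Where does H1 end up? H1-O5 moves from 1.35 Å at the transition state to 0.98 Å in the product form. The angle C1-H1-O5 measures 164° in the transition state. Rh4-O3 moves from 2.04 Å in the reactant form to 2.09 Å at the saddle and to 2.18 Å in the product form. The angle N6-Rh4-C1 runs from 77° at the transition state to 79° in the product form. The remaining steps of the cycle were not calculated.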